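In `Brc1ccc([C@@H:5]([CH:1]=[CH2:7])[O:8][C:3]#[N:4])cc1>>Brc1ccc(/[CH:5]=[CH:1]/[CH2:7][N:4]=[C:3]=[O:8])cc1`, one bond has to be made, N4-C7, and one has to be broken, O8-C5. As drawn, from left to right, this step is a [3,3]-sigmatropic rearrangement of an allylic cyanate or thiocyanate to an isocyanate or isothiocyanate. The reactant is an allylic cyanate built around the stereocentre C5, which bears a hydrogen, a para-bromophenyl group, the vinyl carbon C1 and the oxygen O8. C1 bears one hydrogen and is joined by a double bond to the terminal carbon C7, a methylene end with two hydrogens. O8 carries the cyano group: C3 is bound to O8 by a single bond and to N4 by a triple bond. N4 has no other partner in the reactant, and C7 has no bond to any atom of the cyano group. In the same step, four bonds change their order. C3-O8 rises to a double bond, and N4-C3 drops to a double bond. C5-C1 rises to a double bond, and C1-C7 drops to a single bond. The reacting atoms are C5, C1, C7, N4, C3 and O8, and at the saddle point they form a ring of six atoms. The bromine and the bonds of the aromatic ring lie outside this set. The product is an isocyanate whose nitrogen N4 sits on the methylene carbon C7, and its new carbon-carbon double bond carries the aryl group on C5 and C7 on C1, drawn trans. C5 is no longer a stereocentre. The geometries come from B3LYP-D3(BJ)/def2-SVP; the barriers, electronic energies in the gas phase, count from the reactant at its lowest located minimum. 9.1 kcal/mol at B3LYP-D3(BJ)/def2-SVP, 6.7 kcal/mol at B3LYP-D3(BJ)/def2-TZVP: this step's barrier moves by -2.4 kcal/mol between the two. Of its class 165 steps are computed alike: for them that move has a median of -2.1 kcal/mol, and eight of ten lie between -2.6 kcal/mol and -0.8 kcal/mol: this step lies inside that span. For a next step of this class computed alike: add the class's median to the barrier at B3LYP-D3(BJ)/def2-SVP and allow for 1.3 kcal/mol: so near the sum came to the barrier at B3LYP-D3(BJ)/def2-TZVP in eight of ten or more of these steps. For this step too the sum came within the allowance: 7.0 kcal/mol, 0.3 kcal/mol from its barrier at B3LYP-D3(BJ)/def2-TZVP.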